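Which bonds have to be made and broken to carry `C[Si](C)(C)[C:4](/[CH:8]=[CH:7]\[CH:5]=[CH:1]\C)=[C:3]=O>>C[Si](C)(C)[C:4]1=[CH:8][CH:7]=[CH:5][C@H:1](C)[C:3]1=O` from left to right?

The step drawn here, read from left to right, is a six-electron ring closure of a dienylketene to a cyclohexa-2,4-dienone.

One new bond forms, C3-C1, and no pair of atoms bonded on the left stands apart on the right. The remaining changes in the drawing are changes of bond multiplicity. C3-C4 drops to a single bond. C4-C8 rises to a double bond. C8-C7 drops to a single bond. C7-C5 rises to a double bond. C5-C1 drops to a single bond.

What is the molecule on the left? It is an open carbon chain ending in a ketene unit, in which C3 carries the oxygen by a double bond. C4 bears a trimethylsilyl group as well as the chain that runs through C8, C7 and C5 to C1. The chain end C1 carries one hydrogen and a methyl group.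

What is the molecule on the right? It is a ring of six carbons with a ketone at C3, flanked by C4 and C1. C1 has four different partners: C3, C5, the methyl group and the hydrogen. It is a stereocentre, drawn with one configuration.

A reaction energy is the difference between the reactant and the product, each at its lowest located minimum; the geometries come from B3LYP-D3(BJ)/def2-SVP and stay the same at both levels; electronic energies in the gas phase are used throughout.

This step's reaction energy reads -17.2 kcal/mol at M06-2X/def2-TZVP and -20.3 kcal/mol at ωB97M-V/def2-TZVP; that is a shift of -3.1 kcal/mol.

In this class, with 127 steps counted, the shift has a median of -2.3 kcal/mol, eight of ten from -3.1 kcal/mol to -1.8 kcal/mol; this step, one of those counted, lies at the lower end of that span.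

As to a further step of the class, the estimate of the reaction energy at ωB97M-V/def2-TZVP is the value at M06-2X/def2-TZVP less 2.3 kcal/mol, allowing 0.8 kcal/mol (how far the span above reaches from its median); what the margin covers is the shift's spread among the counted steps, not the error of either level.

For this step the rule yields -17.2 kcal/mol less 2.3 kcal/mol, that is -19.5 kcal/mol, where ωB97M-V/def2-TZVP gives -20.3 kcal/mol, 0.8 kcal/mol away, inside the margin.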